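`C[C@@H:5]1[CH2:9][C:3](CC#N)=[N:8]1>>C/[CH:5]=[N:8]/[C:3](CC#N)=[CH2:9]`

`C[C@H:5]1[CH2:9][C:3](Oc2ccccc2)=[N:8]1>>C/[CH:5]=[N:8]/[C:3](Oc1ccccc1)=[CH2:9]`

The two reactions drawn here belong to one class: read from left to right, each is a four-electron ring opening of a 1-azetine.

Both the cyanomethyl member and the phenoxy member start from a four-membered ring of three carbons and one nitrogen, with one carbon-nitrogen double bond in the ring and a methyl group on a saturated ring carbon. In the labels of the drawing, the ring runs C3, N8, C5, C9: the double bond is C3-N8, C5 carries the methyl group, and C9 is a methylene. In both reactions, C9-C5 breaks. No bond forms. C3-N8 drops to a single bond, N8-C5 rises to a double bond, and C9-C3 rises to a double bond. The one change from member to member is the group on C3. In the cyanomethyl member, that group is a methylene carrying a cyano group, attached through carbon; in the phenoxy member, it is an oxygen carrying a phenyl ring, attached through oxygen. The group stands directly on C3, an atom whose two ring bonds change order, and next to C9, one end of the breaking bond. Each product is an open chain: C5, with its methyl group, is doubly bonded to N8, N8 is singly bonded to C3, and C3 carries the varied group and a terminal methylene, C9.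

A barrier means, for both members, the height above the reactant at its lowest located minimum; each structure is the one optimised at B3LYP-D3(BJ)/def2-SVP, whatever the level of its energy; the numbers compared are electronic energies in the gas phase; two barriers that lie 1.0 kcal/mol or less apart count as too close to call.

The cyanomethyl member comes to a barrier of 32.1 kcal/mol at B3LYP-D3(BJ)/def2-SVP, the phenoxy member to one of 33.8 kcal/mol; the cyanomethyl member's is the lower by 1.7 kcal/mol.

The cyanomethyl member's barrier stands at 30.7 kcal/mol and the phenoxy member's at 32.3 kcal/mol at B3LYP-D3(BJ)/def2-TZVP: the cyanomethyl member has the lower barrier, by 1.6 kcal/mol.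

Going from B3LYP-D3(BJ)/def2-SVP to B3LYP-D3(BJ)/def2-TZVP, the barrier of the cyanomethyl member moves by -1.4 kcal/mol, that of the phenoxy member by -1.5 kcal/mol; the gap between the two, counted as the phenoxy member's barrier less the cyanomethyl member's, changes from +1.7 kcal/mol to +1.6 kcal/mol, by 0.1 kcal/mol.

Across 399 counted pairs of 336 reactions in this class, the same change of level moves a barrier by 1.3 kcal/mol in the median and a pair's gap by 0.3 kcal/mol, sizes without sign; eight of ten gaps move by 1.0 kcal/mol or less; 266 of the pairs have a gap that is called at B3LYP-D3(BJ)/def2-SVP: at B3LYP-D3(BJ)/def2-TZVP the order is kept in 243 of these, turned round in none and too close to call in 23; the count takes in this pair too.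

With a further pair of the class in view, the gap at B3LYP-D3(BJ)/def2-SVP stands for the gap at B3LYP-D3(BJ)/def2-TZVP, give or take 1.0 kcal/mol in eight cases of ten; the barriers themselves move at least twice as far: 1.3 kcal/mol in the median against 0.3 kcal/mol; none of these numbers says how accurate either level is.

This pair's own move of the gap, 0.1 kcal/mol, lies within the 1.0 kcal/mol that covers eight cases of ten; the cyanomethyl member has the lower barrier at B3LYP-D3(BJ)/def2-SVP and at B3LYP-D3(BJ)/def2-TZVP alike: the order holds.

How often such an estimate holds was counted on some computed cases of the class; for further cases it may hold less often.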